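Both reactions open the same kind of ring. Each reactant holds a four-membered ring of three carbons and one oxygen, and one ring carbon carries two methyl groups. The ethyl member is drawn as `CC[C:9]1=[CH:6][O:5][C:1]1(C)C>>CC[C:9]([CH:6]=[O:5])=[C:1](C)C`, and the propanoyl member as `CCC(=O)[C:9]1=[CH:6][O:5][C:1]1(C)C>>CCC(=O)[C:9]([CH:6]=[O:5])=[C:1](C)C`. In both, O5-C1 is the one bond drawn as breaking, and the ring is gone in the product. O5-C6 rises to a double bond, C9-C1 rises to a double bond, and C6-C9 drops to a single bond. One group differs, the one on C9: ethyl in `CC[C:9]1=[CH:6][O:5][C:1]1(C)C`, propanoyl in `CCC(=O)[C:9]1=[CH:6][O:5][C:1]1(C)C`. C9 is a ring atom bonded to C1, one end of the breaking bond. No bond to C9 forms or breaks as drawn, though both of its ring bonds change their drawn order. The group sits on a neighbour of the breaking bond, and on neither of its two ends.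

What does a group in that position do to the barrier? How does O5-C1 look at each transition state, and where does each step end?

Throughout, read every energy as electronic energy at ωB97M-V/def2-TZVP on geometries from B3LYP-D3(BJ)/def2-SVP in the gas phase unless the sentence names something else, and every barrier as measured from the reactant at its lowest located minimum. In the calculation, from the propanoyl member to the ethyl member the barrier in electronic energy above the reactant at its lowest located minimum at ωB97M-V/def2-TZVP//B3LYP-D3(BJ)/def2-SVP in the gas phase goes up by 6.1 kcal/mol, from 23.5 kcal/mol to 29.6 kcal/mol.

Attention now turns to O5-C1, the bond that breaks. Bond orders are Wiberg bond orders in the IAO basis, at B3LYP-D3(BJ)/def2-SVP. In the optimised structures, O5-C1 at the transition state of the propanoyl member, 2.13 Å, is longer than that bond at the transition state of the ethyl member, 2.07 Å. How far has that bond come on its way to breaking? The share of its change in bond order that O5-C1 has made at the transition state of the propanoyl member, 63%, is larger than that at the transition state of the ethyl member, 56%. Along the path as a whole, the transition state of the propanoyl member is late, while the transition state of the ethyl member is central.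

The step ends at the open chains `CCC(=O)C(C=O)=C(C)C` and `CCC(C=O)=C(C)C`. For these two end points, the reaction energy in electronic energy between the reactant and the product, each at its lowest located minimum at ωB97M-V/def2-TZVP//B3LYP-D3(BJ)/def2-SVP in the gas phase for the ethyl member, -18.7 kcal/mol, is lower than that for the propanoyl member, -12.9 kcal/mol. In a second reading of the pair of barriers, the barrier in electronic energy above the reactant at its lowest located minimum at B3LYP-D3(BJ)/def2-SVP in the gas phase for the propanoyl member, 19.7 kcal/mol, is lower than that for the ethyl member, 26.1 kcal/mol.

Does the O5-C1 distance at the transition state go along with the barrier here?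

In this pair the lower barrier in electronic energy above the reactant at its lowest located minimum at ωB97M-V/def2-TZVP//B3LYP-D3(BJ)/def2-SVP in the gas phase goes with the longer O5-C1 distance at the transition state.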